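Student: What happens to the bonds in `CS[C:6](=[S:3])[O:1][C:4]1(C#N)CC[CH2:7]1>>CS[C:6]([SH:3])=[O:1].N#C[C:4]1=[CH:7]CC1`?

Tutor: That is a fair thing to ask, and the drawing is the place to start. Let us begin at the reactant end, with `CS[C:6](=[S:3])[O:1][C:4]1(C#N)CC[CH2:7]1`, and take the atoms one at a time. C4 and C7 are neighbours in a ring of four carbon atoms. C4 carries the cyano group and O1, and C7 carries H7. O1 leads on to C6, and C6 holds S3 by a double bond and a methylthio group by a single bond.

Now compare the right-hand side. In `CS[C:6]([SH:3])=[O:1]`, the former H7 sits on S3, and C6 holds O1 by a double bond. In `N#C[C:4]1=[CH:7]CC1`, the ring of four carbon atoms is still there, the cyano group is still on C4, and C4 and C7 share a double bond. Reading across the arrow, H7-S3 forms, while H7-C7 and C4-O1 break. C7-C4 rises to a double bond, O1-C6 rises to a double bond, and C6-S3 drops to a single bond. Tracing those changes, S3, C6, O1, C4, C7 and H7 form a ring of six atoms at the transition state. As drawn, from left to right, this step is a Chugaev elimination.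

With the drawing read, we can walk along the path. Unless something else is named, barriers are counted from the minimum at the reactant end of the path and given in electronic energy, in the gas phase, at B3LYP-D3(BJ)/def2-SVP. By bond order is meant the Wiberg bond order in the IAO basis.

Keep your eye on H7 and O1; in the calculation, once 1% of the stretch of the path in which the bonds change lies behind, the electronic energy at B3LYP-D3(BJ)/def2-SVP in the gas phase has come to 12.5 kcal/mol above the minimum at the reactant end of the path; H7-S3 measures 2.27 Å (bond order 0.04), H7-C7 measures 1.09 Å (0.90), C4-O1 measures 1.56 Å (0.81).

Where along the path does the transition state lie? The transition state is reached at 54% of the stretch of the path in which the bonds change.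

And where do the three bonds H7-S3, H7-C7 and C4-O1 stand at that point? Once 54% of the stretch of the path in which the bonds change lies behind, the electronic energy at B3LYP-D3(BJ)/def2-SVP in the gas phase has come to 30.1 kcal/mol above the minimum at the reactant end of the path; H7-S3 measures 1.86 Å (bond order 0.27), H7-C7 measures 1.20 Å (0.64), C4-O1 measures 2.10 Å (0.28).

How high is this saddle point? The calculation gives a barrier that comes to 30.1 kcal/mol in electronic energy above the minimum at the reactant end of the path at B3LYP-D3(BJ)/def2-SVP in the gas phase. Next to it stands a barrier that comes to 39.1 kcal/mol in electronic energy above the minimum at the reactant end of the path at ωB97M-V/def2-TZVP//B3LYP-D3(BJ)/def2-SVP in the gas phase.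

How far have the bond changes come there? Judged by how far the bond changes have come at the transition state, 42% on average (under 40% early, over 60% late), the transition state is central; the per cent of the stretch says where it lies on the way, which is another measure.

Do the bonds change together or one after the other? Along the path C4-O1 changes before H7-S3, and along the path C4-O1 changes before H7-C7.

At what point does each bond pass the middle of its change? C4-O1 reaches half of its change at 39% of the stretch of the path in which the bonds change, H7-C7 reaches half of its change at 64% of that stretch, and H7-S3 reaches half of its change at 66% of that stretch.

Now return to H7 and O1, where the calculation has it that once 97% of the stretch of the path in which the bonds change lies behind, the electronic energy at B3LYP-D3(BJ)/def2-SVP in the gas phase has come to 13.3 kcal/mol above the minimum at the reactant end of the path; H7-S3 measures 1.36 Å (bond order 0.90), H7-C7 measures 1.90 Å (0.06), C4-O1 measures 2.38 Å (0.03).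

From the point at 97% of that stretch the energy has 13.3 kcal/mol yet to fall to the minimum at the product end of the path. The step has a reaction energy of 0.0 kcal/mol in electronic energy between the minima at the two ends of the path at B3LYP-D3(BJ)/def2-SVP in the gas phase.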